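Read the groups at the reacting atoms straight off this drawing: `C/[CH:1]=[C:3](N)\[C:6](C)=[CH:7]\O>>C[CH:1]1[CH:7](O)[C:6](C)=[C:3]1N`.

A class here gathers steps in which the same bonds change; in this step a carbon-carbon bond forms, a carbon-carbon single bond becomes a double bond and two carbon-carbon double bonds become single bonds; its fellow members are steps that start from one molecule, from a public data set, recomputed here. The class takes in which changing bonds share an atom and leaves out all else in a structure; in size the members go up to 10 non-hydrogen atoms.

What sits on the reacting atoms? C1 carries a methyl group and a hydrogen, C3 an amino group, C6 a methyl group, and C7 a hydroxyl group and a hydrogen. These four carbons form the chain of the reactant, a diene with double bonds C1-C3 and C6-C7, linked through the single bond C3-C6. With its hydroxyl group on a doubly bonded carbon, one half of the molecule is an enol; with its amino group on a doubly bonded carbon, the other half is an enamine.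

Which bonds change? The two chain ends join: C1-C7 forms. C1-C3 drops to a single bond, C6-C7 drops to a single bond, and C3-C6 rises to a double bond. At the saddle point the reacting atoms form a ring of four atoms.

What is new in the product? A cyclobutene ring. Its two saturated carbons are C1, with the methyl group and a hydrogen, and C7, with the hydroxyl group and a hydrogen, while the ring's double bond now bears the amino group on C3 and the methyl group on C6.

Geometries from B3LYP-D3(BJ)/def2-SVP; on them electronic energies in the gas phase, barriers from the minimum at the reactant end of the path. Between M06-2X/def2-TZVP and ωB97M-V/def2-TZVP this step's barrier moves by -1.3 kcal/mol: from 36.7 kcal/mol to 35.4 kcal/mol. Its class, 388 steps computed alike, has a median of -1.5 kcal/mol for that change, with eight of ten from -1.9 kcal/mol to -1.1 kcal/mol: this step lies inside that span. What carries over to a next step computed alike is the barrier at M06-2X/def2-TZVP plus the class's median, with an allowance of 0.4 kcal/mol, as an estimate of the barrier at ωB97M-V/def2-TZVP: in the class itself that held for eight of ten or more of the steps. Taken as it is, this step's barrier at M06-2X/def2-TZVP misses the one at ωB97M-V/def2-TZVP by 1.3 kcal/mol; once the median is added the distance is 0.2 kcal/mol (the sum: 35.2 kcal/mol): within the allowance. The 388 steps counted include this step.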